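Start with the groups in `C[C:6]#[N+:9][N-:8]/[C:2](C)=[N:1]/c1ccc(F)cc1>>C[c:6]1[n:9][n:8][c:2](C)[n:1]1-c1ccc(F)cc1`. On the left, C6 carries a methyl group and is tied to N9 by a triple bond. N9 bears the formal plus charge and N8 next to it the formal minus charge. C2 carries the second methyl group and is double-bonded to N1, and N1 holds the fluorophenyl ring. The new bond drawn is C6-N1, and the product has a five-membered ring of C6, N9, N8, C2 and N1, with the fluorophenyl ring still on N1. In the drawing, N8-C2 rises to a double bond, C6-N9 drops to a double bond and C2-N1 drops to a single bond.

As drawn, from left to right, this step is a ring closure of an N-imidoyl nitrile imine to a 4H-1,2,4-triazole.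

The saddle point and the minima on both sides were optimised at B3LYP-D3(BJ)/def2-SVP, and each of the other levels is a single point on those geometries. What does a chemist reading this step need to ask? How high is the barrier to closing the ring, and how far does that number differ from level to level? Barriers are counted from the reactant at its lowest located minimum; unless something else is named they are given in electronic energy, in the gas phase, at B3LYP-D3(BJ)/def2-SVP.

Begin with the shifts. Going from B3LYP-D3(BJ)/def2-SVP to B3LYP/6-31G(d)//B3LYP-D3(BJ)/def2-SVP, in electronic energy in the gas phase, moves the barrier, counted from the reactant at its lowest located minimum, by 0.3 kcal/mol, which counts as about the same. On that same basis set, with another method, going from B3LYP-D3(BJ)/def2-SVP to M06-2X/6-31G(d)//B3LYP-D3(BJ)/def2-SVP, in electronic energy in the gas phase, moves the barrier, counted from the reactant at its lowest located minimum, by 0.5 kcal/mol, which counts as about the same. Back on the basis set of the geometry's own level, going from B3LYP-D3(BJ)/def2-SVP to PBE0-D3(BJ)/def2-SVP//B3LYP-D3(BJ)/def2-SVP, in electronic energy in the gas phase, moves the barrier, counted from the reactant at its lowest located minimum, by 0.1 kcal/mol, which counts as about the same. The last shift concerns a triple-zeta basis set: going from B3LYP-D3(BJ)/def2-SVP to ωB97X-D/def2-TZVP//B3LYP-D3(BJ)/def2-SVP, in electronic energy in the gas phase, moves the barrier, counted from the reactant at its lowest located minimum, by 0.0 kcal/mol, which counts as about the same.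

Now the barriers themselves: the barrier in electronic energy above the reactant at its lowest located minimum in the gas phase, always with the saddle point and the minima on both sides as optimised at B3LYP-D3(BJ)/def2-SVP, comes to 5.2 kcal/mol at B3LYP-D3(BJ)/def2-SVP, 5.5 kcal/mol at B3LYP/6-31G(d), 5.7 kcal/mol at M06-2X/6-31G(d), 5.3 kcal/mol at PBE0-D3(BJ)/def2-SVP, 4.1 kcal/mol at ωB97M-V/def2-TZVP and 5.2 kcal/mol at ωB97X-D/def2-TZVP.

What about the other end of the path, the product set against the reactant? The calculation puts the step at a reaction energy of -51.6 kcal/mol in electronic energy between the separate, relaxed molecules of the two sides at B3LYP-D3(BJ)/def2-SVP in the gas phase. Then comes a reaction energy of -51.6 kcal/mol in electronic energy between the separate, relaxed molecules of the two sides at B3LYP/6-31G(d)//B3LYP-D3(BJ)/def2-SVP in the gas phase. Next stands a reaction energy of -58.3 kcal/mol in electronic energy between the separate, relaxed molecules of the two sides at M06-2X/6-31G(d)//B3LYP-D3(BJ)/def2-SVP in the gas phase. The series goes on with a reaction energy of -56.7 kcal/mol in electronic energy between the separate, relaxed molecules of the two sides at PBE0-D3(BJ)/def2-SVP//B3LYP-D3(BJ)/def2-SVP in the gas phase. After that comes a reaction energy of -58.9 kcal/mol in electronic energy between the separate, relaxed molecules of the two sides at ωB97M-V/def2-TZVP//B3LYP-D3(BJ)/def2-SVP in the gas phase. It closes with a reaction energy of -57.5 kcal/mol in electronic energy between the separate, relaxed molecules of the two sides at ωB97X-D/def2-TZVP//B3LYP-D3(BJ)/def2-SVP in the gas phase.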